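`C[N:8]=[N+:7]=[N-:4].C[C:5]#[C:1]c1ccccc1Cl`

Begin with a ring of five atoms, the ring in which the bonds change here: N8, N7 and N4 on one side, C5 and C1 on the other. Here is the reaction as drawn; find those atoms in it: `C[N:8]=[N+:7]=[N-:4].C[C:5]#[C:1]c1ccccc1Cl>>C[n:8]1[n:7][n:4][c:5](C)[c:1]1-c1ccccc1Cl`. As drawn, from left to right, this step is a 1,3-dipolar cycloaddition of an azide to an alkyne.

Read the left side with me. In the azide, N8 carries a methyl group, N7 stands in the middle with the formal positive charge, and N4 at the end has the formal negative charge. In the alkyne, C5 carries a methyl group, and C1 carries a benzene ring with a chlorine on the carbon next to the point of attachment. C1-C5 is drawn as a triple bond, N8-N7 and N7-N4 as double bonds.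

Which atom meets which? Look at the right side: N8 is now bonded to C1, and N4 is bonded to C5. Those are the two bonds that form, N8-C1 and N4-C5, and they close the ring. N7 gains no new partner: it stays between N8 and N4. You can check that the two methyl groups and the chlorinated benzene ring stay on the atoms that carried them, N8, C5 and C1.

Two conventions come next. The level here is B3LYP-D3(BJ)/def2-SVP in the gas phase and the kind of energy electronic energy, save where another is named; a barrier is measured from the complex of the two partners. Also, by bond order is meant the Wiberg bond order in the IAO basis, by charge the IAO charge. At each stop along the path, note the place, the energy, and the length and bond order of N8-C1 and N4-C5.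

Put your finger on N8-C1 and N4-C5: at 3% of the stretch of the path in which the bonds change the electronic energy at B3LYP-D3(BJ)/def2-SVP in the gas phase is 15.4 kcal/mol above the complex of the two partners, with N8-C1 at 2.48 Å (bond order 0.07), N4-C5 at 2.45 Å (0.08).

Where does the transition state lie? The transition state lies at 29% of the stretch of the path in which the bonds change. How high does it stand? The calculation gives a barrier in electronic energy above the complex of the two partners at B3LYP-D3(BJ)/def2-SVP in the gas phase that comes to 21.6 kcal/mol. Beside it stands a barrier in electronic energy above the complex of the two partners at ωB97M-V/def2-TZVP//B3LYP-D3(BJ)/def2-SVP in the gas phase that comes to 25.3 kcal/mol.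

How far have the forming bonds N8-C1 and N4-C5 come at the transition state? At the transition state the two forming bonds stand, on average, at 22% of their change in bond order; under 40% counts as early and over 60% as late, so it is early; the per cent of the stretch measures something else, the place on the way. Along the path the bonds change in one stage.

Keep your eye on N4-C5 and N8-C1: at 49% of the stretch of the path in which the bonds change the electronic energy at B3LYP-D3(BJ)/def2-SVP in the gas phase is 15.4 kcal/mol above the complex of the two partners, with N8-C1 at 2.06 Å (bond order 0.47), N4-C5 at 1.86 Å (0.63). At 49% of that stretch the path is not yet at its end: the energy there lies 80.0 kcal/mol above the minimum at the product end of the path. The calculation finds a reaction energy in electronic energy between the minima at the two ends of the path at B3LYP-D3(BJ)/def2-SVP in the gas phase that comes to -64.6 kcal/mol.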